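`[CH:9]#[N+:6][O-:3].CN(C)C(=O)[C:2]#[N:8]`

Ring to keep in view, five atoms, C9, N6 and O3 on one molecule, C2 and N8 on the other: `[CH:9]#[N+:6][O-:3].CN(C)C(=O)[C:2]#[N:8]>>CN(C)C(=O)[c:2]1[o:3][n:6][cH:9][n:8]1`. One molecule is the smallest nitrile oxide, a three-atom chain. C9 carries a hydrogen and a triple bond to N6, N6 carries the formal plus charge, and O3, singly bound to N6, carries the formal minus charge. The other molecule is dimethylcarbamoyl cyanide. Its cyano group is C2 triple-bonded to N8, and C2 sits directly on a carbonyl carbon, whose remaining neighbours are the carbonyl oxygen and a nitrogen with two methyl groups. N8 is a bare terminal nitrogen. Two bonds form: C9-N8, from the hydrogen-bearing carbon to the cyano nitrogen, and O3-C2, from the oxygen to the cyano carbon that holds the carbonyl group. The triple bonds C9-N6 and N8-C2 each give up their triple character inside the new ring. The product has a closed ring of five atoms: one oxygen, two nitrogens, two carbons. On that ring C9 bears a hydrogen and C2 bears the dimethylamide group through its carbonyl carbon. 33 reactions that we have computed ourselves make up a card (the numbers of one class's reactions, counted together) of this reaction's class: each is, as drawn, a 1,3-dipolar cycloaddition of a nitrile oxide to a nitrile; they all pair a nitrile oxide with a nitrile whose cyano group stands on a saturated carbon or an aromatic ring, a cyanoformate ester, a carbamoyl cyanide, a sulfonyl cyanide, or an N,N-disubstituted cyanamide; in all they have 8 to 11 non-hydrogen atoms. The setting: electronic energy, ωB97M-V/def2-TZVP//B3LYP-D3(BJ)/def2-SVP, the gas phase; a barrier is measured from the separated molecules. Half of the card's barriers lie under 10.7 kcal/mol, half over it; the middle eight tenths reach from 8.6 kcal/mol to 14.1 kcal/mol. Estimating each member by the median of all the others gives a mean absolute error of 1.8 kcal/mol, and 61% of the members come out within two kcal/mol. Left out in its turn, this reaction is given 10.7 kcal/mol. This reaction's own calculation finds a barrier of 14.2 kcal/mol. Among the card's barriers this one lies at the upper edge of the span that holds eight of ten, within 0.1 kcal/mol of that end. The estimate came out 3.5 kcal/mol too low, a miss larger than the card's mean error of 1.8 kcal/mol. At the saddle point, C9-N8: between 1.97 Å and 2.09 Å in eight of ten of the card's reactions, 2.03 Å by the card's estimate, 1.96 Å in the calculation; O3-C2: between 2.19 Å and 2.51 Å in eight of ten of the card's reactions, 2.27 Å by the card's estimate, 2.34 Å in the calculation.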